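`[CH:8]#[CH:9].Clc1ccccc1[S:6][OH:2]>>Clc1ccccc1[S@@:6]([CH:9]=[CH2:8])=[O:2]`

`[CH:8]#[CH:9].C1CC([S:6][OH:2])C1>>C1CC([S@:6]([CH:9]=[CH2:8])=[O:2])C1`

Taken from left to right as drawn, the one reaction is a syn addition of a sulfenic acid to an alkyne over five centres, giving the vinyl sulfoxide and so is the other.

Both reactions have the same alkyne on the left-hand side, with C8 and C9 as its two carbons, and beside it a sulfenic acid in which S6 carries O2 and O2 carries H2. The right-hand side of each holds one molecule, the vinyl sulfoxide: S6 is joined to the vinyl carbon C9, and C8 is the end carbon of the vinyl group, holding the former H2. The bond changes are the same in both reactions. The right-hand side has two new bonds, C8-H2 and C9-S6, and O2-H2 breaks. C8-C9 is drawn triple on the left-hand side and double on the right-hand side, and the sulfur-oxygen bond is drawn single on the left-hand side and double on the right-hand side. The one thing changed is the group on S6. In the 2-chlorophenyl member it is a benzene ring bonded to S6 through a ring carbon, with the chlorine on the neighbouring ring carbon, three bonds away from S6. In the cyclobutyl member it is a four-membered carbon ring, bonded to S6 through one of its ring carbons. On both sides of each reaction, this group sits directly on S6, an atom whose bonds change.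

A reaction energy is, for both members, the difference between the separate, relaxed molecules of the two sides, left-hand side subtracted from right-hand side; the structures of reactants and products were optimised once, at B3LYP-D3(BJ)/def2-SVP, and both levels use them; lower means more negative or less positive, and a lower member is named only where the two differ by more than 1.0 kcal/mol; the four reaction energies are electronic energies, computed for the gas phase.

The 2-chlorophenyl member's reaction energy at B3LYP-D3(BJ)/def2-SVP amounts to -26.7 kcal/mol, the cyclobutyl member's to -29.4 kcal/mol: the cyclobutyl member is lower in reaction energy by 2.7 kcal/mol.

At B3LYP-D3(BJ)/def2-TZVP the reaction energy of the 2-chlorophenyl member is -32.5 kcal/mol and that of the cyclobutyl member -35.2 kcal/mol; the difference comes to 2.7 kcal/mol, and the lower value belongs to the cyclobutyl member.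

The difference, the cyclobutyl member's reaction energy less the 2-chlorophenyl member's, is what a formal exchange would cost or give: the cyclobutyl member's reaction forwards together with the 2-chlorophenyl member's backwards.

From B3LYP-D3(BJ)/def2-SVP to B3LYP-D3(BJ)/def2-TZVP, -5.8 kcal/mol is the shift of the 2-chlorophenyl member's reaction energy and -5.8 kcal/mol that of the cyclobutyl member's; the difference is -2.7 kcal/mol both times: unchanged to the tenth.

For this class the count runs over 217 pairs, which draw on 172 reactions: a pair's difference changes by a median of 0.4 kcal/mol, against 5.9 kcal/mol for a reaction energy alone, both as sizes; in eight pairs out of ten the change is 1.2 kcal/mol or less; of 144 pairs with a lower member at B3LYP-D3(BJ)/def2-SVP, that member is still the lower at B3LYP-D3(BJ)/def2-TZVP in 120, the other one in none, and the call is too close in 24; this pair is part of that count.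

Given a further pair from this class, take the difference as it stands at B3LYP-D3(BJ)/def2-SVP and use that value at B3LYP-D3(BJ)/def2-TZVP: eight pairs out of ten stay within 1.2 kcal/mol; of the 144 ranked pairs the ranking survives in 120; single reaction energies are shifted at least twice as much, 5.9 kcal/mol against 0.4 kcal/mol in the median; whether either level is right in itself, these counts do not say.

In this pair the difference is the same to the tenth at both settings, within the rule's 1.2 kcal/mol; the ranking is the same both times: the cyclobutyl member lies lower at B3LYP-D3(BJ)/def2-SVP and at B3LYP-D3(BJ)/def2-TZVP.

How often such an estimate holds was counted on some computed cases of the class; for further cases it may hold less often.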